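Notes to self, starting at the reactant end of the path, with every bond still as drawn. The molecule is `N#C[C:1]1=[C:2]([N+](=O)[O-])[C@H:4]2O[C@@H:6]1[CH:3]=[CH:7]2`. Read the labels off slowly. A six-membered carbon ring runs C1, C2, C4, C7, C3, C6 and back to C1, and one oxygen links C4 to C6 across that ring, so two five-membered rings also run through the oxygen: one over C2 and C1, the other over C7 and C3. C4 and C6 each carry one hydrogen. C1 carries the cyano group, C2 the nitro group, and the two are joined by a double bond. C3 and C7 carry one hydrogen each and share the other double bond. C4 is tied to C2, C7 and the oxygen; C6 is tied to C1, C3 and the oxygen.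

The step as drawn is `N#C[C:1]1=[C:2]([N+](=O)[O-])[C@H:4]2O[C@@H:6]1[CH:3]=[CH:7]2>>N#C[c:1]1[c:2]([N+](=O)[O-])[cH:4]o[cH:6]1.[CH:7]#[CH:3]`. The step drawn here, read from left to right, is a retro-Diels-Alder loss of an alkyne from a 7-oxanorbornadiene to a furan. Two bonds break, C4-C7 and C6-C3, and no bond forms in the drawing. That takes C3 and C7 out of the ring as the alkyne `C#C`, each still with its hydrogen. What remains is the five-membered ring through the oxygen, C1, C2, C4 and C6, now the furan `N#C[c:1]1[cH:6]o[cH:4][c:2]1[N+](=O)[O-]`, with the cyano group still on C1 and the nitro group still on C2.

Now the numbers. What follows is electronic energy at B3LYP-D3(BJ)/def2-SVP in the gas phase wherever nothing else is named, with each barrier counted from the minimum at the reactant end of the path. Bond orders are Wiberg bond orders in the IAO basis and charges are IAO charges.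

What do C4-C7 and C6-C3 look like near the start of the stretch in which they change? Once 2% of the stretch of the path in which the bonds change lies behind, the electronic energy at B3LYP-D3(BJ)/def2-SVP in the gas phase has come to 5.5 kcal/mol above the minimum at the reactant end of the path; C4-C7 measures 1.62 Å (bond order 0.92), C6-C3 measures 1.69 Å (0.90).

Next comes the saddle point between the two ends. Where along the stretch does the transition state lie? 52% of the stretch of the path in which the bonds change lies before the transition state. Judged by how far the bond changes have come, the transition state is late.

And how high is it? The calculation puts the climb at a 37.1 kcal/mol barrier at B3LYP-D3(BJ)/def2-SVP in the gas phase, in electronic energy, above the minimum at the reactant end of the path. Beside it stands a 41.4 kcal/mol barrier at ωB97M-V/def2-TZVP//B3LYP-D3(BJ)/def2-SVP in the gas phase, in electronic energy, above the minimum at the reactant end of the path.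

Which lengths and bond orders do C4-C7 and C6-C3 carry at that place? Once 52% of the stretch of the path in which the bonds change lies behind, the electronic energy at B3LYP-D3(BJ)/def2-SVP in the gas phase has come to 37.1 kcal/mol above the minimum at the reactant end of the path; C4-C7 measures 2.09 Å (bond order 0.41), C6-C3 measures 2.21 Å (0.36). The point at 52% of that stretch is not the path's end: its energy stands 25.4 kcal/mol above the minimum at the product end of the path. The step as a whole comes with an 11.7 kcal/mol reaction energy at B3LYP-D3(BJ)/def2-SVP in the gas phase, in electronic energy, between the minima at the two ends of the path.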